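Let us put the reactant on the board, `C/[C:1](=C/O)[CH2:4][CH2:2][NH:3]N`, and read it before we do anything else. C1 is one carbon of a double bond. It bears a methyl group, and its alkene partner bears a hydroxyl group. From C1 a chain of two methylene groups runs out, C4 and then C2, and C2 is bonded to N3. N3 carries one hydrogen and a terminal amino group. On the product side we have `C=C` and `C/C(=C/O)NN`.

The bonds tell us what has to happen. N3-C1 forms. C4-C1 breaks. C2-N3 breaks. C2-C4 rises to a double bond. The atoms C1, C4, C2 and N3 are the reacting atoms, and at the transition state they make a ring of four atoms.

What would we expect from the drawing alone? A forecaster who saw only the structures argued that an exchange among four centres should be costly, since two sigma bonds would have to weaken while little came back from the new bonds. The forecaster thought that the enol pi system and the nucleophilic hydrazine nitrogen would take something off that cost. For the sequence, the forecaster reasoned that C4-C1 would stretch first, on the mistaken premise that the enol pi system could stabilise what remained at C1, where the orbital left behind would in fact lie at right angles to that pi system. It reasoned that N3 would swing across only once C4 had moved away. The forecaster concluded that the transition state would be late, with the nitrogen-carbon bond still long there. It pictured the path as running in two stages through one transition state, with cleavage of the chain expected to come ahead of capture by nitrogen.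

Now we walk the path from the reactant end, and we need our conventions on the board. For the energies, what follows is electronic energy at B3LYP-D3(BJ)/def2-SVP in the gas phase wherever nothing else is named, with each barrier counted from the minimum at the reactant end of the path. For the bonds, charges are IAO charges and bond orders are Wiberg bond orders in the IAO basis.

Where do the three sigma bonds of the ring stand on the way up? We look at the distance from nitrogen to C1 and at the two bonds that must go: at 24% of the stretch of the path in which the bonds change the electronic energy at B3LYP-D3(BJ)/def2-SVP in the gas phase is 72.0 kcal/mol above the minimum at the reactant end of the path, with N3-C1 at 1.75 Å (bond order 0.49), C4-C1 at 1.70 Å (0.84), C2-N3 at 1.49 Å (0.94).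

Next we move on to the region of the top and look at the same three bonds again. There, at 51% of that stretch the energy is 80.8 kcal/mol, with N3-C1 at 1.53 Å (bond order 0.85), C4-C1 at 2.17 Å (0.39), C2-N3 at 1.55 Å (0.83). Near the top, then, N3-C1 is shorter than the still-long bond that the forecaster expected.

Which bond moves when? Two markers help us here: N3-C1 is half changed at 26% of the stretch of the path in which the bonds change, and C4-C1 is half changed at 43% of that stretch. The remaining sigma bond has its own marker: C2-N3 is half changed at 73% of that stretch. On the sequence, the blind forecast that C4-C1 would change before N3-C1 along the path does not hold: along the path N3-C1 changes before C4-C1.

Where on this stretch is the saddle point? The transition state comes at 46% of the stretch of the path in which the bonds change. As to its position, the blind forecast that the transition state would be late does not hold: judged by how far the bond changes have come, the transition state is central.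

And the number of stages? The forecast that the path would run in two stages does not hold: the path has a single stage.

That leaves the height of the climb. The path itself has a barrier in electronic energy above the minimum at the reactant end of the path at B3LYP-D3(BJ)/def2-SVP in the gas phase that comes to 80.8 kcal/mol. A single-point energy on the same geometries yields a barrier in electronic energy above the minimum at the reactant end of the path at ωB97M-V/def2-TZVP//B3LYP-D3(BJ)/def2-SVP in the gas phase that comes to 82.7 kcal/mol. For the height, then: the blind forecast of 58.0 kcal/mol for the barrier in electronic energy above the minimum at the reactant end of the path at B3LYP-D3(BJ)/def2-SVP in the gas phase lies 22.8 kcal/mol under the calculated value.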